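Start with the drawing, the one thing that needs no trust: `C[Si](C)(C)O/[CH:6]=[CH:3]\[O:4][CH2:7]/[CH:5]=[CH:1]/C>>C[Si](C)(C)O[C@@H:6]([C@@H:1](C)[CH:5]=[CH2:7])[CH:3]=[O:4]`. C6 carries the trimethylsilyloxy group and is doubly bonded to C3, and C3 carries O4. O4 is joined to the methylene carbon C7, and C7 to C5. C5 is doubly bonded to C1, and C1 carries a methyl group. So each end of the bond to be made bears a substituent: the silyloxy group on C6, the methyl group on C1. The step drawn here, read from left to right, is a Claisen-type [3,3]-sigmatropic rearrangement of an allyl vinyl or allyl aryl ether, sulfide or amine.

What has to change? C6-C1 forms and O4-C7 breaks. C3-O4 rises to a double bond, as does C7-C5, while C6-C3 drops to a single bond, as does C5-C1.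

Where do the geometries come from? The saddle point and the minima on both sides were optimised at B3LYP-D3(BJ)/def2-SVP, and every other level here is a single point on those geometries. At the saddle point the reacting atoms form a ring of six atoms, a chair. The level is B3LYP-D3(BJ)/def2-SVP in the gas phase, the energies are given in electronic energy and a barrier is counted from the reactant at its lowest located minimum, unless something else is named.

A barrier is always a barrier at some level, so a sceptic has to ask two things. Which way does each single point shift the barrier, and by how much? And what number stands at each level?

Take the shifts. What happens when only the basis set changes? Here set against B3LYP-D3(BJ)/def2-SVP, B3LYP-D3(BJ)/def2-TZVP//B3LYP-D3(BJ)/def2-SVP moves the barrier, counted from the reactant at its lowest located minimum, by 0.6 kcal/mol: the two values count as about the same; both barriers are in electronic energy in the gas phase. And with another functional and its own basis set? For the second single point, set against B3LYP-D3(BJ)/def2-SVP, M06-2X/6-311+G(d,p)//B3LYP-D3(BJ)/def2-SVP raises the barrier, counted from the reactant at its lowest located minimum, by 6.2 kcal/mol; both barriers are in electronic energy in the gas phase. For the third, set against B3LYP-D3(BJ)/def2-SVP, PBE0-D3(BJ)/def2-TZVP//B3LYP-D3(BJ)/def2-SVP raises the barrier, counted from the reactant at its lowest located minimum, by 3.0 kcal/mol; both barriers are in electronic energy in the gas phase.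

Now the barriers themselves. In the calculation, the barrier in electronic energy above the reactant at its lowest located minimum in the gas phase, always with the saddle point and the minima on both sides as optimised at B3LYP-D3(BJ)/def2-SVP, comes to 21.3 kcal/mol at B3LYP-D3(BJ)/def2-SVP, 20.7 kcal/mol at B3LYP-D3(BJ)/def2-TZVP, 27.5 kcal/mol at M06-2X/6-311+G(d,p) and 24.3 kcal/mol at PBE0-D3(BJ)/def2-TZVP.

One quantity remains open: what energy separates reactant and product? The step carries a -15.1 kcal/mol reaction energy at B3LYP-D3(BJ)/def2-SVP in the gas phase, in electronic energy, between the reactant and the product, each at its lowest located minimum. The first single point brings a -14.6 kcal/mol reaction energy at B3LYP-D3(BJ)/def2-TZVP//B3LYP-D3(BJ)/def2-SVP in the gas phase, in electronic energy, between the reactant and the product, each at its lowest located minimum. The second brings a -16.1 kcal/mol reaction energy at M06-2X/6-311+G(d,p)//B3LYP-D3(BJ)/def2-SVP in the gas phase, in electronic energy, between the reactant and the product, each at its lowest located minimum. The third brings a -15.2 kcal/mol reaction energy at PBE0-D3(BJ)/def2-TZVP//B3LYP-D3(BJ)/def2-SVP in the gas phase, in electronic energy, between the reactant and the product, each at its lowest located minimum.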